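`C[CH:7]=[CH2:8].[H]/N=[CH:2]\[NH:5]N`

Propene carries a methyl group on C7 and two hydrogens on C8, and these two carbons share its double bond. In the partner, C2 bears one hydrogen and a doubly bonded imine nitrogen with a hydrogen of its own, and a single bond ties C2 to N5, which holds one hydrogen and an amino group. The step as drawn runs `C[CH:7]=[CH2:8].[H]/N=[CH:2]\[NH:5]N>>[H]/N=[CH:2]\[CH2:8][CH:7](C)[NH:5]N`. The bonds that change in this step: a carbon-carbon bond forms, a carbon-nitrogen bond forms, a carbon-nitrogen bond breaks and a carbon-carbon double bond becomes a single bond; the members of its class, steps that start from two molecules, drawn from a public data set and recomputed here, share this pattern. Of a structure only the changing bonds, and which of them have an atom in common, decide on membership; 10 non-hydrogen atoms is the largest member's size. The methylene end of propene, C8, meets the imine carbon, and the new bond C8-C2 forms there. C7-N5 forms at the other end of the alkene, placing N5 on the carbon with the methyl group. N5-C2 breaks in the same step, and C7-C8 drops to a single bond. At the saddle point the reacting atoms C2, C8, C7 and N5 form a ring of four atoms. In the product the two propene carbons stand between C2 and N5: C2 now bears C8 where it bore N5, C8 is a methylene group, and C7 bears the methyl group, one hydrogen and N5. Gas phase, electronic energies, barriers from the separated molecules; the geometries come from B3LYP-D3(BJ)/def2-SVP. At B3LYP/def2-SVP this step's barrier is 62.6 kcal/mol, at B3LYP-D3(BJ)/def2-SVP 56.0 kcal/mol: a move by -6.6 kcal/mol. That move has a median of -7.1 kcal/mol in its class (217 steps computed alike) and runs from -9.3 kcal/mol to -5.9 kcal/mol in eight of ten: this step lies inside that span. For a next step computed alike expect the barrier at B3LYP-D3(BJ)/def2-SVP within 2.2 kcal/mol of its barrier at B3LYP/def2-SVP plus the class's median: the sum lay that near in eight of ten or more of the steps counted. With nothing added this step's barriers at B3LYP/def2-SVP and at B3LYP-D3(BJ)/def2-SVP lie 6.6 kcal/mol apart; the sum with the median, 55.5 kcal/mol, is 0.5 kcal/mol off, within the allowance. This step is one of the 217 steps counted.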